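`C1CC([C@@H:8]2[O:7][O:2][O:9][CH2:1]2)C1`

A cyclobutyl group and a hydrogen sit on C8 of the five-membered ring of the reactant, and C1, bonded to C8, is a methylene end bearing two hydrogens: `C1CC([C@@H:8]2[O:7][O:2][O:9][CH2:1]2)C1>>[O:9]=[CH2:1].C1CC(/[CH:8]=[O+:7]\[O-:2])C1`. As drawn, from left to right, this step is a cycloreversion of a primary ozonide to a carbonyl oxide and a carbonyl compound. The ring runs C8, O7, O2, O9, C1, with three oxygens in a row between the two carbons. Two ring bonds break: the carbon-carbon bond C8-C1 and the oxygen-oxygen bond O2-O9. The ring opens into two molecules. In the first, O9-C1 rises to a double bond, which gives formaldehyde, `C=O`. In the second, `[O-:2]/[O+:7]=[CH:8]\C1CCC1`, C8-O7 rises to a double bond; O7 now bears a positive formal charge and the terminal O2 a negative one. The geometries come from B3LYP-D3(BJ)/def2-SVP; the barriers, electronic energies in the gas phase, count from the reactant at its lowest located minimum. Between B3LYP/def2-SVP and B3LYP-D3(BJ)/def2-SVP this step's barrier moves by -0.3 kcal/mol: from 17.7 kcal/mol to 17.4 kcal/mol. In its class, 31 steps computed alike, the same change comes to -0.3 kcal/mol in the median and to between -0.8 kcal/mol and +0.1 kcal/mol in eight of ten: this step lies inside that span. The class's median move is small, -0.3 kcal/mol, so it is the allowance that counts; what carries over to a next step computed alike is the barrier at B3LYP/def2-SVP plus the class's median, with an allowance of 0.5 kcal/mol, as an estimate of the barrier at B3LYP-D3(BJ)/def2-SVP: the sum lay that near in eight of ten or more of the steps counted. This step's own barriers, 17.7 kcal/mol at B3LYP/def2-SVP and 17.4 kcal/mol at B3LYP-D3(BJ)/def2-SVP, differ by 0.3 kcal/mol; adding the median gives 17.4 kcal/mol and leaves 0.0 kcal/mol: within the allowance. This step is one of the 31 steps counted.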